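`CC[C:7](C)=[N+:5]=[N-:6].c1cc([C:8]#[CH:1])co1`

In the first molecule C7 carries a methyl and an ethyl group and is doubly bonded to N5, which bears the positive charge and is joined to N6, the negative end of the diazo unit. In the second molecule a furan ring sits on C8, and C1, the other end of the triple bond, carries a single hydrogen. The reaction as drawn is `CC[C:7](C)=[N+:5]=[N-:6].c1cc([C:8]#[CH:1])co1>>CC[C@@:7]1(C)[N:5]=[N:6][CH:1]=[C:8]1c1ccoc1`.

As drawn, from left to right, this step is a 1,3-dipolar cycloaddition of a diazo compound to an alkyne.

Two bonds form, C7-C8 and N6-C1, and they close a ring of five atoms: C7, N5, N6, C1 and C8. The furan ring stays on C8, and C7 keeps both of its alkyl groups.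

How hard should that be? The forecaster reasoned that the two alkyl groups on C7 would make the dipole more reactive. It also judged that a new quaternary centre beside the furan-bearing C8 would add a cost. The forecaster argued that the stiff triple bond would make an alkyne a less willing partner than an alkene. It concluded that the barrier would lie somewhat above that of an electron-poor alkene.

How much energy should the step release? The forecaster reasoned that a diazo compound would start high in energy. It expected the two alkyl groups to add to that. It thought that forming the azo unit inside the ring would release much of this energy. It also assumed that the product would gain no extra ring stabilisation with C7 saturated.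

Now the calculation. Here the level is ωB97M-V/def2-TZVP//B3LYP-D3(BJ)/def2-SVP in the gas phase, energies are told in electronic energy and a barrier is measured from the separated molecules, save where something else is named. For the climb to the saddle point the calculation arrives at a barrier of 11.5 kcal/mol at ωB97M-V/def2-TZVP//B3LYP-D3(BJ)/def2-SVP in the gas phase, in electronic energy, above the separated molecules. The blind forecast of 15.0 kcal/mol for the barrier in electronic energy above the separated molecules at ωB97M-V/def2-TZVP//B3LYP-D3(BJ)/def2-SVP in the gas phase turned out 3.5 kcal/mol too high.

From where else can the count begin? The two partners also form a complex, a minimum at the reactant end of the path. The same saddle point has a barrier of 16.7 kcal/mol at ωB97M-V/def2-TZVP//B3LYP-D3(BJ)/def2-SVP in the gas phase, in electronic energy, above the complex of the two partners. The gap between the two zeros can also be read at the level of the geometries. Counted from the complex of the two partners the barrier in electronic energy at B3LYP-D3(BJ)/def2-SVP in the gas phase is 6.9 kcal/mol higher than counted from the separated molecules. The depth of the complex is no sharp number here: in a double-zeta basis close partners borrow each other's basis functions, and that lowers both the complex and the transition state by a few kcal/mol against the separated molecules.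

What happens when the method changes and the geometries stay put? The barrier in electronic energy above the separated molecules in the gas phase, always with the saddle point and the minima on both sides as optimised at B3LYP-D3(BJ)/def2-SVP, comes to 8.4 kcal/mol at B3LYP-D3(BJ)/def2-SVP, 10.9 kcal/mol at B3LYP-D3(BJ)/def2-TZVP, 11.3 kcal/mol at ωB97X-D/6-311+G(d,p) and 11.5 kcal/mol at ωB97M-V/def2-TZVP. In electronic energy in the gas phase, the change from B3LYP-D3(BJ)/def2-SVP to B3LYP-D3(BJ)/def2-TZVP//B3LYP-D3(BJ)/def2-SVP raises the barrier, counted from the separated molecules, by 2.5 kcal/mol. Likewise, in electronic energy in the gas phase, the change from B3LYP-D3(BJ)/def2-SVP to ωB97X-D/6-311+G(d,p)//B3LYP-D3(BJ)/def2-SVP raises the barrier, counted from the separated molecules, by 2.9 kcal/mol.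

Where does the step lead? The path ends with a -55.3 kcal/mol reaction energy at ωB97M-V/def2-TZVP//B3LYP-D3(BJ)/def2-SVP in the gas phase, in electronic energy, between the minima at the two ends of the path. The separate molecules show a -61.8 kcal/mol reaction energy at ωB97M-V/def2-TZVP//B3LYP-D3(BJ)/def2-SVP in the gas phase, in electronic energy, between the separate, relaxed molecules of the two sides. The geometry level gives a -50.8 kcal/mol reaction energy at B3LYP-D3(BJ)/def2-SVP in the gas phase, in electronic energy, between the minima at the two ends of the path. On the energy of the whole step, the blind forecast of -36.0 kcal/mol for the reaction energy in electronic energy between the separate, relaxed molecules of the two sides at ωB97M-V/def2-TZVP//B3LYP-D3(BJ)/def2-SVP in the gas phase turned out 25.8 kcal/mol too high.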